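The forecaster looked at `c1(C2OC[C@@H](N=2)c2ccc(cc2)Cl)n(C)nc(CC)[c:4]1[Cl:8].[c:9]1(ccc(cc1)F)[O-:7]>>[O:7]([c:4]1c(nn(C)c1C1OC[C@@H](N=1)c1ccc(cc1)Cl)CC)[c:9]1ccc(cc1)F.[Cl-:8]` and judged that C4 would be the most electron-rich carbon of the pyrazole, which should work against the attack.

The drawing shows an attack of an anionic nucleophile at an aromatic carbon that carries a halogen.

What do the structures show? The substrate has C4 in a five-membered ring, between the ring carbon that bears the ethyl group and the ring carbon that bears the oxazoline. Chlorine sits on C4. The 4-fluorophenoxide has its formal negative charge on O7. C4-O7 forms and C4-Cl8 breaks. In the product, O7 links C4 to C9, and chloride stands apart.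

How high should the barrier be? The forecaster reasoned that the ring nitrogens would give little help at C4, unlike a pyridine nitrogen at its ortho or para positions. It expected the main help to come from the neighbouring oxazoline, whose carbon-nitrogen double bond could take up charge from the ring. The forecaster judged the 4-fluorophenoxide to be a delocalised and weak nucleophile. It also reasoned that the two partners would be well bound to each other and would give up that binding at the transition state. The forecaster expected the departure of chloride to keep the barrier from being extreme.

And the two changing bonds at the transition state? The forecaster reasoned that C4 could hold little charge without help from the leaving chloride. It concluded that C4-Cl8 should be clearly stretched. It expected C4-O7 to be substantially formed and longer than a normal aryl ether bond.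

Now the calculation. Both energies and geometries were obtained with OrbMol v2, a neural network potential. Barriers start from the partners' complex, in gas-phase electronic energy, where nothing else is named.

The climb comes out as a barrier of 23.8 kcal/mol. The blind guess of 25.0 kcal/mol for the barrier proved 1.2 kcal/mol too high. For the step as a whole, the computation gives a reaction energy that comes to -9.3 kcal/mol between the path's two minima, the products staying together as one complex. The barrier rests on a single initial conformer.

Next, the bonds themselves. GFN2-xTB supplied charges and Wiberg bond orders. The saddle point has C4-O7 with a bond order of 0.50 at the transition state, C4-Cl8 with a bond order of 0.87 and C9-O7 with a bond order of 1.21.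

Now the new bond. The product has a C4-O7 length of 1.37 Å at the path's product end, and the computed saddle point shows C4-O7 at 1.76 Å in the transition structure. The forecast of 1.80 Å for C4-O7 proved 0.04 Å too long.

The other changing bond is C4-Cl8. The reactant has C4-Cl8 measuring 1.71 Å at the path's start, and the saddle point has C4-Cl8 at 1.81 Å at the transition state. The forecast of 2.10 Å for C4-Cl8 came out 0.29 Å too long. The potential imitates ωB97M-V/def2-TZVPD. To match DFT on steps of this kind, the energy of the saddle point was lowered by three tenths of a kcal/mol.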